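Question: how high is the barrier for the loss of dinitrogen from `[H]/N=N\N(C)C(=C)CC`, and what does its transition state look like?

The forecaster could see the drawn structures, the list of bonds that change, the method and the medium; it could see no energy, no length and no bond order. The labelled step is `CC[C:9](=[CH2:3])[N:7](C)/[N:2]=[N:5]\[H]>>CC/[C:9]([CH3:3])=[N:7]\C.[N:5]#[N:2]`. Read off the drawing, H5 sits on the terminal nitrogen N5, and C3 is the methylene end of the carbon-carbon double bond at C9. C3-H5 forms, N5-H5 breaks and N7-N2 breaks. The products are the imine `CC/[C:9]([CH3:3])=[N:7]\C` and `[N:5]#[N:2]`. The atoms H5, N5, N2, N7, C9 and C3 make up a ring of six at the transition state.

The forecaster reasoned that expelling dinitrogen should release a great deal of energy. It reasoned that a transition state on such a profile should come early and look like the reactant. The forecaster thought that N7-N2 was weakened by the lone pairs on neighbouring nitrogens, and it expected this bond to be stretched at the saddle point. N5-H5 was expected to be only starting to lengthen, with H5 expected to stay closer to nitrogen than to carbon. The forecaster argued that a cyclic hydrogen transfer should carry an intrinsic cost, so that the barrier would not vanish. It reasoned that the pull of dinitrogen and the weak link between N7 and N2 should keep that cost in check.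

Now the geometry. The calculation starts from N5-H5 measuring 1.04 Å at the reactant end of the path and N7-N2 measuring 1.38 Å. At the saddle point it gives C3-H5 at 1.73 Å and N5-H5 at 1.12 Å and N7-N2 at 1.70 Å at the transition state, with a single imaginary frequency of 518i cm-1. To judge how far the bonds have changed a convention is needed: by bond order is meant the Wiberg bond order in the IAO basis, by charge the IAO charge, at B3LYP-D3(BJ)/def2-SVP. The calculation finds that N7-N2 has covered 39% of the way to its product bond order at the transition state, and that N5-H5 has covered 20% of the way to its product bond order. For the new bond, C3-H5 has covered 16% of the way to its product bond order. Over the whole set, the three forming and breaking bonds have made 25% of their change in bond order on average. As for the shape of the path, along the path the bonds change in one stage.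

Now the energies, with the convention stated once: energies are given in electronic energy at ωB97M-V/def2-TZVP//B3LYP-D3(BJ)/def2-SVP in the gas phase, unless something else is named, and a barrier is counted from the minimum at the reactant end of the path. The calculation gives a 7.2 kcal/mol barrier in electronic energy above the minimum at the reactant end of the path at ωB97M-V/def2-TZVP//B3LYP-D3(BJ)/def2-SVP in the gas phase. Across the whole step it gives a reaction energy of -68.7 kcal/mol in electronic energy between the minima at the two ends of the path at ωB97M-V/def2-TZVP//B3LYP-D3(BJ)/def2-SVP in the gas phase.

The verdicts, item by item. On the position of the transition state: the blind forecast that the transition state would be early holds: this is an early transition state. On the bond from nitrogen to hydrogen: the blind forecast of 1.22 Å for N5-H5 at the transition state came out 0.10 Å too long, which counts as a hit. On the bond between the two nitrogens: the forecast of 1.80 Å for N7-N2 came out 0.10 Å too long, which counts as a hit. On the barrier: the blind forecast of 21.0 kcal/mol for the barrier in electronic energy above the minimum at the reactant end of the path at ωB97M-V/def2-TZVP//B3LYP-D3(BJ)/def2-SVP in the gas phase came out 13.8 kcal/mol too high.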